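All the reacting atoms in `CC(=O)OCc1cccc([C:2]2=[CH:5][C:7](=[O:3])[C:9](=[O:4])[O:6]2)c1>>CC(=O)OCc1cccc([C:2]([CH:5]=[C:7]=[O:3])=[O:6])c1.[C-:9]#[O+:4]` belong to, or are attached to, one five-membered ring of C2, C5, C7, C9 and O6. C7 carries the carbonyl oxygen O3, C9 carries the carbonyl oxygen O4, and these two carbonyl carbons are bonded to each other. O6 links C9 to C2. C2 bears the benzene ring with its acetoxymethyl group at the meta position, and a double bond joins C2 to C5, which holds one hydrogen.

The step drawn here, read from left to right, is a loss of carbon monoxide from a furan-2,3-dione to an alpha-oxoketene.

Which bonds must change? Two bonds break: O6-C9 and C9-C7. The ring opens, and C9 leaves with O4 as carbon monoxide. O6-C2 rises to a double bond, C7-C5 rises to a double bond, C9-O4 rises to a triple bond, and C5-C2 drops to a single bond.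

How high is the climb to the saddle point of this step? Any answer needs its terms. The level is ωB97M-V/def2-TZVP//B3LYP-D3(BJ)/def2-SVP in the gas phase and the energies are given in electronic energy, unless something else is named; a barrier is counted from the reactant at its lowest located minimum. On those terms, the calculation finds a 27.9 kcal/mol barrier in electronic energy above the reactant at its lowest located minimum at ωB97M-V/def2-TZVP//B3LYP-D3(BJ)/def2-SVP in the gas phase.

From which point is that climb counted? One molecule enters this step, so the question of two partners falls away. The minimum at the reactant end of the path is a starting point of its own, and from it the computed climb is a 27.9 kcal/mol barrier in electronic energy above the minimum at the reactant end of the path at ωB97M-V/def2-TZVP//B3LYP-D3(BJ)/def2-SVP in the gas phase.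

What do other levels make of the same structures? Keeping the structures of the saddle point and of the minima on both sides as B3LYP-D3(BJ)/def2-SVP gave them, the barrier in electronic energy above the reactant at its lowest located minimum in the gas phase is 28.1 kcal/mol at B3LYP-D3(BJ)/def2-SVP, 25.1 kcal/mol at B3LYP-D3(BJ)/def2-TZVP, 28.1 kcal/mol at M06-2X/6-311+G(d,p), 29.9 kcal/mol at ωB97X-D/def2-TZVP and 27.9 kcal/mol at ωB97M-V/def2-TZVP.

How far does each stand from the level of the geometries? For the same functional with the bigger basis set, set against B3LYP-D3(BJ)/def2-SVP, B3LYP-D3(BJ)/def2-TZVP//B3LYP-D3(BJ)/def2-SVP lowers the barrier, counted from the reactant at its lowest located minimum, by 3.0 kcal/mol, both in electronic energy in the gas phase. Next, set against B3LYP-D3(BJ)/def2-SVP, M06-2X/6-311+G(d,p)//B3LYP-D3(BJ)/def2-SVP moves the barrier, counted from the reactant at its lowest located minimum, by 0.0 kcal/mol, which counts as about the same, both in electronic energy in the gas phase. For the remaining comparison, set against B3LYP-D3(BJ)/def2-SVP, ωB97X-D/def2-TZVP//B3LYP-D3(BJ)/def2-SVP raises the barrier, counted from the reactant at its lowest located minimum, by 1.8 kcal/mol, both in electronic energy in the gas phase.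

What happens once a continuum surrounds the molecule? Two models of one solvent come up, then the same two models of a second solvent. Going from the gas phase to a conductor-like polarizable continuum model of toluene at B3LYP-D3(BJ)/def2-SVP, in electronic energy, raises the barrier, counted from the reactant at its lowest located minimum, by 1.9 kcal/mol, and going from the gas phase to the SMD (solvation model based on density) continuum model of toluene at B3LYP-D3(BJ)/def2-SVP, in electronic energy, raises the barrier, counted from the reactant at its lowest located minimum, by 3.0 kcal/mol. Going from the gas phase to a conductor-like polarizable continuum model of acetonitrile at B3LYP-D3(BJ)/def2-SVP, in electronic energy, raises the barrier, counted from the reactant at its lowest located minimum, by 3.6 kcal/mol, and going from the gas phase to the SMD (solvation model based on density) continuum model of acetonitrile at B3LYP-D3(BJ)/def2-SVP, in electronic energy, raises the barrier, counted from the reactant at its lowest located minimum, by 4.8 kcal/mol.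

Where does the step lead? The products are the alpha-oxoketene `CC(=O)OCc1cccc(C(=O)C=C=O)c1` and carbon monoxide, `[C-]#[O+]`. The step has a reaction energy in electronic energy between the minima at the two ends of the path at B3LYP-D3(BJ)/def2-SVP in the gas phase that comes to 18.6 kcal/mol. It also has a reaction energy in electronic energy between the minima at the two ends of the path at ωB97M-V/def2-TZVP//B3LYP-D3(BJ)/def2-SVP in the gas phase that comes to 12.0 kcal/mol.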